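Which way round does `C=[N+]=[N-]` add across `C#Cc1ccc(F)cc1`, and how high is the barrier on each path?

The structures as drawn show the reacting ends. In `[CH2:8]=[N+:1]=[N-:6]` the two ends are C8, which carries two hydrogens, and the terminal nitrogen N6, with N1 between them. In `Fc1ccc([C:3]#[CH:5])cc1` the triple bond joins C3, which bears the fluorinated aryl ring, to C5, which bears one hydrogen. The fluorine sits para on that ring, away from the reacting atoms. Each end of one molecule can meet either end of the other, and each pairing closes a ring of five atoms.

That gives a fork with two named paths. The first is the path substituted carbon at nitrogen, drawn as `[CH2:8]=[N+:1]=[N-:6].Fc1ccc([C:3]#[CH:5])cc1>>Fc1ccc([C:3]2=[CH:5][CH2:8][N:1]=[N:6]2)cc1`. Here C8-C5 forms and N6-C3 forms, and the product is `Fc1ccc([C:3]2=[CH:5][CH2:8][N:1]=[N:6]2)cc1`, in which the aryl-bearing C3 is bonded to nitrogen. The second is the path substituted carbon at carbon, drawn as `[CH2:8]=[N+:1]=[N-:6].Fc1ccc([C:3]#[CH:5])cc1>>Fc1ccc([C:3]2=[CH:5][N:6]=[N:1][CH2:8]2)cc1`. Here C8-C3 forms and N6-C5 forms, and the product is `Fc1ccc([C:3]2=[CH:5][N:6]=[N:1][CH2:8]2)cc1`, in which C3 is bonded to C8.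

From these structures the forecaster reasoned that C8 would be the more nucleophilic end and would lead the attack. It reasoned that the aryl ring would polarise the triple bond and would concentrate the unoccupied orbital on C5. The forecaster judged that C8 with C5 would be the well-matched pairing. The forecaster argued that C8 would meet the less electrophilic alkyne carbon on the path substituted carbon at carbon. The forecaster expected that the path substituted carbon at nitrogen would have the lower barrier.

Unless something else is named, an energy here is an electronic energy at ωB97M-V/def2-TZVP on geometries from B3LYP-D3(BJ)/def2-SVP in the gas phase and a barrier is counted from the separated molecules. The blind forecast that the substituted carbon at nitrogen path would have the lower barrier does not hold: the barrier in electronic energy above the separated molecules at ωB97M-V/def2-TZVP//B3LYP-D3(BJ)/def2-SVP in the gas phase on the substituted carbon at carbon path, 18.0 kcal/mol, and that on the substituted carbon at nitrogen path, 17.1 kcal/mol, are about the same.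

On the gap itself, the barrier in electronic energy above the separated molecules at ωB97M-V/def2-TZVP//B3LYP-D3(BJ)/def2-SVP in the gas phase of the substituted carbon at nitrogen path and that of the substituted carbon at carbon path lie 0.9 kcal/mol apart, which counts as about the same. The substituted carbon at nitrogen path and the substituted carbon at carbon path lie too close to name a winner.

What sets the two transition states apart? At each of them the reacting atoms form a ring of five atoms. Charges are IAO charges and bond orders are Wiberg bond orders in the IAO basis, at B3LYP-D3(BJ)/def2-SVP. The transition state is early in both paths. The two paths are about the same in the mean share of their change in bond order that the two forming bonds have made, the charge on C8 and the charge on N6, all at the transition state.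

The contrast lies in the synchronicity. The synchronicity at the transition state of the substituted carbon at nitrogen path, 0.69, is smaller than that at the transition state of the substituted carbon at carbon path, 0.90. The two new bonds of the path substituted carbon at nitrogen can be told apart: C8-C5 is further along than N6-C3 at the transition state of the substituted carbon at nitrogen path.

The calculation places on the alkyne carbons C5 with a charge of -0.24 e at the transition state of the substituted carbon at carbon path and C3 with a charge of -0.06 e. The other path has C5 with a charge of -0.23 e at the transition state of the substituted carbon at nitrogen path and C3 with a charge of -0.07 e.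

Turning to the two products, the reaction energy in electronic energy between the separate, relaxed molecules of the two sides at ωB97M-V/def2-TZVP//B3LYP-D3(BJ)/def2-SVP in the gas phase on the substituted carbon at carbon path, -56.3 kcal/mol, is higher than that on the substituted carbon at nitrogen path, -57.8 kcal/mol.

The energies of the geometry optimisations themselves give a second pair of barriers: the barrier in electronic energy above the separated molecules at B3LYP-D3(BJ)/def2-SVP in the gas phase on the substituted carbon at nitrogen path, 13.1 kcal/mol, is lower than that on the substituted carbon at carbon path, 15.1 kcal/mol.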